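A forecaster handed `C/[N+:1]([CH2-:3])=[CH:6]/C.C/[CH:2]=[CH:9]\CC#N>>C[N:1]1[CH2:3][C@@H:2](C)[C@@H:9](CC#N)[C@H:6]1C` would think first of a three-atom unit running from C3 through N1 to C6 and closing across the double bond of the other molecule.

The step drawn here, read from left to right, is a 1,3-dipolar cycloaddition of an azomethine ylide to an alkene.

Partner A is `[CH2-:3]/[N+:1](C)=[CH:6]\C`, which bears N1, C3 and C6, and partner B is `C/[CH:2]=[CH:9]\CC#N`, which bears C2 and C9.

In partner A, N1 and C6 each carry a methyl group, and C3 is a bare methylene end. In partner B, C2 carries a methyl group and C9 carries a cyanomethyl group, with one saturated carbon between C9 and the cyano group. Two bonds form, C6-C9 and C3-C2, and the product holds a five-membered ring made of N1, C3, C2, C9 and C6. As drawn, C6-N1 and C9-C2 are double bonds, and each drops to a single bond in the product.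

The forecaster reasoned that partner A would lack any electron-withdrawing group to stabilise it. It expected a high-lying, reactive dipole. The forecaster reasoned that the saturated carbon would insulate the double bond from the cyano group. Partner B should therefore behave as an unactivated alkene. Substitution on both alkene carbons should raise the barrier. The cis arrangement should also bring both alkene substituents close to the forming ring. The forecaster judged that these opposing effects would settle the barrier between them.

The same reading of the structures would extend to the two forming bonds, which the forecaster thought would be unequal. The forecaster reasoned that the bare methylene end C3 would be the more nucleophilic terminus. It expected C3-C2 to be the shorter forming bond at the transition state. The forecaster thought that C6-C9 would stay longer, with a methyl group on C6 and a cyanomethyl arm on C9. The forecaster concluded that these distances would place the transition state midway along the path, neither early nor late: central.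

The calculation takes up these points one after the other, and its energies need a convention: unless something else is named, an energy here is an electronic energy with zero-point energy at ωB97M-V/def2-TZVP on geometries from B3LYP-D3(BJ)/def2-SVP in the gas phase and a barrier is counted from the complex of the two partners.

For the climb from the complex to the saddle point, keeping the structures of the saddle point and of the minima on both sides as B3LYP-D3(BJ)/def2-SVP gave them, the barrier in electronic energy with zero-point energy above the complex of the two partners in the gas phase is 5.8 kcal/mol at B3LYP-D3(BJ)/def2-SVP, 5.3 kcal/mol at M06-2X/6-31G(d), 4.5 kcal/mol at PBE0-D3(BJ)/def2-SVP, 7.0 kcal/mol at ωB97X-D/def2-SVP and 7.5 kcal/mol at ωB97M-V/def2-TZVP.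

The blind forecast of 14.0 kcal/mol for the barrier in electronic energy with zero-point energy above the complex of the two partners at ωB97M-V/def2-TZVP//B3LYP-D3(BJ)/def2-SVP in the gas phase turned out 6.5 kcal/mol too high.

The path has a single stage.

Between the ends of that path the calculation places a reaction energy of -55.9 kcal/mol in electronic energy with zero-point energy between the minima at the two ends of the path at ωB97M-V/def2-TZVP//B3LYP-D3(BJ)/def2-SVP in the gas phase.

Attention can now move to the geometry of the crossing point. The optimised exo saddle point has a C6-C9 distance of 2.49 Å at the transition state.

The forecast of 2.38 Å for C6-C9 turned out 0.11 Å too short, which counts as a hit.

The other forming bond shows a C3-C2 distance of 2.43 Å.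

The forecast of 2.18 Å for C3-C2 turned out 0.25 Å too short.

Side by side, C3-C2 at the transition state, 2.43 Å, is shorter than C6-C9, 2.49 Å.

The closed ring has a C6-C9 distance of 1.56 Å at the product end of the path and a C3-C2 distance of 1.56 Å.

What does reaching the saddle-point geometry cost each molecule? The calculation assigns an electronic distortion energy of partner A of 8.3 kcal/mol at B3LYP-D3(BJ)/def2-SVP in the gas phase and an electronic distortion energy of partner B of 6.8 kcal/mol at B3LYP-D3(BJ)/def2-SVP in the gas phase.

Against that stands an electronic interaction energy of -18.6 kcal/mol between the two distorted partners at the transition state at B3LYP-D3(BJ)/def2-SVP in the gas phase.

The electrons come next, and for them bond orders are Wiberg bond orders in the IAO basis and charges are IAO charges, at B3LYP-D3(BJ)/def2-SVP.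

Between the two molecules, partner A has given up 0.17 e of charge at the transition state, and partner B has taken up 0.17 e of charge at the transition state.

Partner A shows C3 with a charge of -0.42 e at the reactant end of the path and C3 with a charge of -0.30 e at the transition state.

It also shows C6 with a charge of -0.17 e at the reactant end of the path and C6 with a charge of -0.12 e at the transition state.

Partner B shows C9 with a charge of -0.15 e at the reactant end of the path and C9 with a charge of -0.19 e at the transition state.

It also shows C2 with a charge of -0.12 e at the reactant end of the path and C2 with a charge of -0.16 e at the transition state.

How far have the bonds themselves changed at the saddle point? Within partner A the calculation has C6-N1 with a bond order of 1.32 and C3-N1 with a bond order of 1.31.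

Within partner B it has C9-C2 with a bond order of 1.61.

The new bonds stand at C6-C9 with a bond order of 0.25 and C3-C2 with a bond order of 0.28.

C6-C9 has covered 24% of the way to its product bond order, and C3-C2 has covered 27% of the way to its product bond order.

The two forming bonds have made 25% of their change in bond order on average.

C3-C2 and C6-C9 are about equally far along at the transition state.

That leaves the look of the transition state as a whole: the blind forecast that the transition state would be central does not hold: this is an early transition state.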